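What stands on the reacting atoms? In `C/[CH:6]=[CH:5]\C` the two alkene carbons C5 and C6 each carry one methyl group and one hydrogen, and the methyl groups lie on the same side of the double bond. In `O=[C:4](O)[OH:7]` the carbon C4 holds a doubly bonded oxygen and two hydroxyl groups, and one of these hydroxyl oxygens is O7.

Which bonds have to change to give `C[CH:6]([C:4](=O)O)[CH:5](C)[OH:7]`? C6-C4 forms, so the acid carbon becomes attached to one alkene carbon. C5-O7 forms, which places the hydroxyl group on the other alkene carbon. C4-O7 breaks. C5-C6 drops to a single bond. The four atoms C4, C6, C5 and O7 make up a ring of four at the saddle point, and the product side is one molecule.

What would one expect from the structures alone? The forecaster reasoned that a hydroxyl group handed from carbon to carbon inside a ring of four atoms would have poor orbital overlap. It thought that the two hydroxyl groups would push electron density onto C4 and make it a poor electrophile. The forecaster judged that the alkene with its two methyl groups would be only a middling nucleophile. A barrier above that of ordinary polar additions was therefore expected.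

On the geometry, the forecaster expected C4-O7 to be stretched clearly beyond a normal single bond, since it thought that C4 could make up for the loss through its remaining oxygens. The new bond C6-C4 was expected to be long and only partly established. The forecaster held that the polar bond C4-O7 would loosen readily as the alkene approached, and it concluded that this cleavage would be the further along of the two.

How long are the three bonds in the ring? The calculation gives C6-C4 at 1.80 Å and C5-O7 at 2.03 Å and C4-O7 at 1.62 Å at the transition state. For the new carbon-carbon bond, the forecast of 2.05 Å for C6-C4 came out 0.25 Å too long. For the breaking bond, the forecast of 1.90 Å for C4-O7 came out 0.28 Å too long.

How far has each bond come? A word on the measures is needed here: the charges are IAO charges and the bond orders are of Wiberg's kind, in the IAO basis, at B3LYP-D3(BJ)/def2-SVP on the data set's geometries. By these measures C6-C4 stands at 60% of its change in bond order at the transition state, and C4-O7 stands at 40% of its change in bond order. On the comparison of these two bonds: the blind forecast that C4-O7 would be further along than C6-C4 at the transition state does not hold: C6-C4 is further along than C4-O7 at the transition state. For the second new bond, C5-O7 stands at 33% of its change in bond order at the transition state, and at the transition state, C6-C4 is further along than C5-O7. The former double bond is described by a bond order of 1.24 for C5-C6 at the transition state.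

Where does the saddle point stand between the two sides? The calculation finds that on average the three forming and breaking bonds stand at 44% of their change in bond order, and the saddle point is central.

How is charge spread over the ring? The calculation gives C4 with a charge of 0.59 e at the transition state and O7 with a charge of -0.58 e. On the alkene carbons it gives C5 with a charge of 0.12 e and C6 with a charge of -0.20 e.

How high is the barrier? The convention comes before the number: energies are given in electronic energy at B3LYP-D3/TZVP in the gas phase, unless something else is named, and a barrier is counted from the separate reactants, each as the data set optimised it on its own. The energies are the RGD1 data set's own, at B3LYP-D3/TZVP; the set assigned the saddle point to this reaction with a trained classifier and reports no path followed from it at a DFT level; bond orders and charges are ours, at B3LYP-D3(BJ)/def2-SVP on the data set's geometries. The calculation gives a 42.9 kcal/mol barrier in electronic energy at B3LYP-D3/TZVP in the gas phase (above the separate reactants, each as the data set optimised it on its own). On this height, the blind forecast of 58.0 kcal/mol for the barrier in electronic energy at B3LYP-D3/TZVP in the gas phase (above the separate reactants, each as the data set optimised it on its own) came out 15.1 kcal/mol too high.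

How do the two sides compare? The calculation gives a reaction energy of -23.1 kcal/mol in electronic energy at B3LYP-D3/TZVP in the gas phase (between the molecules of the two sides, each as the data set optimised it on its own). For the way back it gives a reverse barrier of 66.0 kcal/mol in electronic energy at B3LYP-D3/TZVP in the gas phase (above the product as the data set optimised it on its own).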